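`CC[C@@:7]1(c2cc(F)cc(F)c2)[CH2:6][C:8](=O)[O:1]1>>CC[C:7](c1cc(F)cc(F)c1)=[O:1].O=[C:8]=[CH2:6]`

`CC[C@@:7]1(C(F)F)[CH2:6][C:8](=O)[O:1]1>>CC[C:7](C(F)F)=[O:1].O=[C:8]=[CH2:6]`

The two reactions drawn here belong to one class: read from left to right, each is a [2+2] cycloreversion of a beta-lactone to a ketene and a carbonyl compound.

The single change between the two structures is the group on C7: a 3,5-difluorophenyl group in the 3,5-difluorophenyl member, a difluoromethyl group in the difluoromethyl member. Each reactant is a beta-lactone, a four-membered cyclic ester. Its ring runs from O1 to the carbonyl carbon C8, on to the methylene carbon C6, on to C7 and back to O1. An ethyl group is the other substituent on C7 in both members, and C7 is a stereocentre as drawn. In both reactions the ring opens at two bonds: C6-C7 breaks and O1-C8 breaks. No bond forms between atoms that are unbound in the reactant. The two ring bonds that remain are C7-O1 and C6-C8, and each rises to a double bond. The changed group stands directly on C7, a ring atom and one end of the breaking C6-C7 bond. In the 3,5-difluorophenyl member C7 is bonded to a carbon of a benzene ring that carries two fluorine atoms; in the difluoromethyl member it is bonded to a carbon that carries one hydrogen and two fluorine atoms. Each reaction gives two products. One is ketene, built from C8 and C6 and the same in both members. The other is a ketone with the carbonyl group C7=O1, bearing the ethyl group and the changed group.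

The geometries come from B3LYP-D3(BJ)/def2-SVP for both kinds of energy, the harmonic frequencies from the same level; a gap is called only where it is larger than 1.0 kcal/mol; the level and the medium stay the same throughout: B3LYP-D3(BJ)/def2-SVP, in the gas phase; the two barriers have the same kind of zero: the reactant at its lowest located minimum; the free energies are for 298.15 K, each molecule taken as an ideal gas at 1 atm.

In electronic energy the barrier is 49.1 kcal/mol for the 3,5-difluorophenyl member and 56.1 kcal/mol for the difluoromethyl member; between the two lies a gap of 7.0 kcal/mol, the 3,5-difluorophenyl member being the lower.

The barriers in free energy are 46.0 kcal/mol for the 3,5-difluorophenyl member and 52.4 kcal/mol for the difluoromethyl member: the two lie 6.4 kcal/mol apart, and the 3,5-difluorophenyl member has the lower barrier.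

Between electronic energy and free energy the two barriers move by -3.1 kcal/mol (the 3,5-difluorophenyl member) and -3.7 kcal/mol (the difluoromethyl member): the gap (the difluoromethyl member's barrier less the 3,5-difluorophenyl member's) goes from +7.0 kcal/mol to +6.4 kcal/mol and so moves by 0.6 kcal/mol.

With 170 pairs of 138 reactions of this class counted, the same change of the kind of energy moves a barrier by 3.4 kcal/mol in the median and a pair's gap by 0.5 kcal/mol, sizes without sign; eight of ten gaps move by 0.8 kcal/mol or less; 129 of the pairs have a gap that is called in electronic energy: in free energy the order is kept in 115 of these, turned round in none and too close to call in 14; this pair is one of those counted.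

Where a further pair of the class comes in, carry the gap over from electronic energy to free energy unchanged and allow 0.8 kcal/mol, which covers eight cases of ten; a barrier by itself moves by 3.4 kcal/mol in the median, at least twice as far as a gap (0.5 kcal/mol); how true the harmonic treatment is lies outside these numbers.

This pair's own move of the gap, 0.6 kcal/mol, lies within the 0.8 kcal/mol that covers eight cases of ten; the order of the two holds, with the 3,5-difluorophenyl member the lower in electronic energy as in free energy.

How often such an estimate holds was counted on some computed cases of the class; for further cases it may hold less often.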